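`C[C:4]([N+](=O)[O-])=[CH2:2].FC(F)(F)c1cccc([C:7](=[O:3])[O:1][OH:8])c1`

On our left, C4 carries a nitro group and a methyl group, and its double bond runs to C2, a bare methylene end. On our right stands a benzene ring with a trifluoromethyl group. The same ring holds C7, which bears the doubly bonded O3 and the chain of O1, O8 and H8.

We write the step out: `C[C:4]([N+](=O)[O-])=[CH2:2].FC(F)(F)c1cccc([C:7](=[O:3])[O:1][OH:8])c1>>C[C@@:4]1([N+](=O)[O-])[CH2:2][O:8]1.FC(F)(F)c1cccc([C:7]([OH:3])=[O:1])c1`.

As drawn, from left to right, this step is an epoxidation of an alkene by a peracid (the Prilezhaev reaction).

The drawing tells us which bonds must change. C2-O8, C4-O8 and H8-O3 form, while O8-H8 and O8-O1 break. C2-C4 drops to a single bond, O1-C7 rises to a double bond, and C7-O3 drops to a single bond.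

How high should the climb be? The forecaster reasoned that the nitro group on C4 would draw electron density from the double bond and make it a poor nucleophile. It expected the methyl group to compensate in part. The forecaster thought the trifluoromethyl group would activate the peracid. The forecaster concluded that this balance should give a barrier above that of a simple alkyl-substituted alkene.

And how much energy should the step release? The forecaster reasoned that trading a weak oxygen-oxygen bond and a carbon-carbon pi bond for two carbon-oxygen bonds should release a great deal. It expected the small ring and the nitro group on the epoxide carbon to take back part of that.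

Now we fix our convention: energies are given in electronic energy at ωB97M-V/def2-TZVP//B3LYP-D3(BJ)/def2-SVP in the gas phase, unless something else is named, and a barrier is counted from the separated molecules.

For the saddle point, the calculation finds a barrier in electronic energy above the separated molecules at ωB97M-V/def2-TZVP//B3LYP-D3(BJ)/def2-SVP in the gas phase that comes to 28.4 kcal/mol.

The blind forecast of 24.0 kcal/mol for the barrier in electronic energy above the separated molecules at ωB97M-V/def2-TZVP//B3LYP-D3(BJ)/def2-SVP in the gas phase lies 4.4 kcal/mol under the calculated value.

Let us walk along the kinds of energy on the board. With zero-point energy in place, we write a barrier in electronic energy with zero-point energy above the separated molecules at ωB97M-V/def2-TZVP//B3LYP-D3(BJ)/def2-SVP in the gas phase that comes to 27.9 kcal/mol. Enthalpy comes next, with a barrier in enthalpy above the separated molecules at ωB97M-V/def2-TZVP//B3LYP-D3(BJ)/def2-SVP in the gas phase that comes to 28.0 kcal/mol.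

The free energy of activation is the free energy of the saddle point minus that of the separated molecules, at a chosen temperature and standard state.

The harmonic treatment gives us a barrier in free energy (harmonic, 1 atm) above the separated molecules at ωB97M-V/def2-TZVP//B3LYP-D3(BJ)/def2-SVP in the gas phase that comes to 39.2 kcal/mol. Its other standard state gives a barrier in free energy (harmonic, 1 M) above the separated molecules at ωB97M-V/def2-TZVP//B3LYP-D3(BJ)/def2-SVP in the gas phase that comes to 37.3 kcal/mol. With the low modes handled after Grimme, we arrive at a barrier in free energy (low modes after Grimme, 1 atm) above the separated molecules at ωB97M-V/def2-TZVP//B3LYP-D3(BJ)/def2-SVP in the gas phase that comes to 41.1 kcal/mol. That treatment at its other standard state leaves us with a barrier in free energy (low modes after Grimme, 1 M) above the separated molecules at ωB97M-V/def2-TZVP//B3LYP-D3(BJ)/def2-SVP in the gas phase that comes to 39.2 kcal/mol.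

Now to where the step leads.

The step has a reaction energy in electronic energy between the separate, relaxed molecules of the two sides at ωB97M-V/def2-TZVP//B3LYP-D3(BJ)/def2-SVP in the gas phase that comes to -50.7 kcal/mol.

The blind forecast of -52.0 kcal/mol for the reaction energy in electronic energy between the separate, relaxed molecules of the two sides at ωB97M-V/def2-TZVP//B3LYP-D3(BJ)/def2-SVP in the gas phase lies 1.3 kcal/mol under the calculated value and counts as a hit.

The path has a reaction energy in electronic energy between the minima at the two ends of the path at ωB97M-V/def2-TZVP//B3LYP-D3(BJ)/def2-SVP in the gas phase that comes to -54.2 kcal/mol.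

It also has a reaction energy in electronic energy between the minima at the two ends of the path at B3LYP-D3(BJ)/def2-SVP in the gas phase that comes to -52.1 kcal/mol.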